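`[O:4]=[C:7]([N:1]1[C@@H:2]([C@@H](C(C)(C)C)[C@H](NCc2c(ccc(c2)C(C)(C)C)OC)[C@@H:6]1c1ccccc1)C(=O)O)[C@@H:3]1[CH2:5]CCCO1`

I start at the methoxy group on the outer benzene ring. A tert-butyl group sits on that ring as well. From the ring a methylene group leads to a secondary amine. That amine nitrogen hangs on a pyrrolidine ring. I walk around this ring. The carbon holding the amine comes first. Its neighbour carries another tert-butyl group. Next is C2, which holds the carboxylic acid. Then I reach N1, the ring nitrogen. After it comes C6, which holds a phenyl group and closes the ring. The energies and geometries were produced by OrbMol v2 (a neural network potential). I stop at N1, where the walk leaves the ring. N1 carries C7, and C7 holds O4 as its carbonyl oxygen. C7 is also bonded to C3, a carbon of an oxane ring. C5 is the ring neighbour of C3. What happens here is a turn around the bond from carbon to nitrogen in a tertiary amide. C2 and C6 flank N1, and the acid and the phenyl group ride on them.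

The drawing leaves me with questions. Which neighbour of N1 holds the side of O4 at each end? What happens to C7-N1 on the climb? Does N1 stay flat? Does the oxane ring stay still? How high is the top?

I keep the source in mind before I read on. The potential mimics ωB97M-V with def2-TZVPD. I take the shape first.

The side of O4 is held by C2 at the outset and by C6 at the finish. At the top the dihedral angle O4-C7-N1-C2 comes to 107°; it is about 10° at the outset and about -165° at the finish. At the outset the torsion angle O4-C7-N1-C6 is about 175°, at the top -118°, at the finish about -15°. At the top C2 and C6 straddle the carbonyl plane and lean away from O4. C7-N1 goes from 1.36 Å at the outset to 1.43 Å at the top and to 1.36 Å at the finish. C7-O4 goes from 1.22 Å through 1.20 Å at the top to 1.22 Å. At the outset the sum of the three bond angles at N1 is 358°, at the top about 345°, at the finish 355°. C7-C3 turns as well on the way. At the outset the dihedral angle N1-C7-C3-C5 is about 175°, at the top 124°, at the finish about 65°.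

Now I turn to the energies. Counting starts at the first minimum, in gas-phase electronic energy, save where noted. The path climbs over a barrier of 22.3 kcal/mol in electronic energy. The path started from a single initial conformer. From the finish I read a return barrier of 19.3 kcal/mol in electronic energy. Counted from the start, the final form is 3.0 kcal/mol higher in electronic energy. I also note 22.2 kcal/mol as the free energy of activation at 298 K (Grimme's treatment of low modes). In free energy at 298 K the end lies at 3.1 kcal/mol against the start. Only one of the two paths over the top was calculated.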